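`C=[C:6]1C[CH:8]=[C:9](O)[NH:4]1`

Let us draw the ring in which the bonds change: N4, C6, C8 and C9, four atoms closing on themselves at the saddle point. We start from `C=[C:6]1C[CH:8]=[C:9](O)[NH:4]1`, where N4 is joined to both C6 and C9, C9 carries the hydroxyl group and is double-bonded to C8, and C6 carries the methylene group outside the ring. One ring methylene carbon links C6 and C8.

On the other side of the board we have `[H]/[N:4]=[C:9](\O)[C@H:8]1C[C:6]1=C`. Reading across, N4-C6 breaks and C6-C8 forms. C6, C8 and the carbon between them now make a small carbocycle, still bearing the methylene group on C6. Meanwhile N4-C9 rises to a double bond, and C9-C8 drops to a single bond. So the nitrogen leaves the ring and ends up as an imine nitrogen on the carbon that holds the hydroxyl group, and that carbon hangs from C8.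

Now for the energies we need a convention, and we write it in the corner of the board: unless something else is named, an energy here is an electronic energy at B3LYP-D3(BJ)/def2-SVP in the gas phase, and a barrier is counted from the minimum at the reactant end of the path. The saddle point and the minima on both sides of it are optimised there, and the other levels are single points on those structures.

What we want to know is this. How high is the climb to the saddle point? And what happens to the number when we keep the structures and change only the level?

We take the shifts before the barriers themselves. Leaving out the dispersion term comes up as the opening change, and the calculation finds that going from B3LYP-D3(BJ)/def2-SVP to B3LYP/def2-SVP//B3LYP-D3(BJ)/def2-SVP, in electronic energy in the gas phase, moves the barrier, counted from the minimum at the reactant end of the path, by 0.2 kcal/mol, which counts as about the same. Next we change to the remaining level on our board, where going from B3LYP-D3(BJ)/def2-SVP to ωB97M-V/def2-TZVP//B3LYP-D3(BJ)/def2-SVP, in electronic energy in the gas phase, moves the barrier, counted from the minimum at the reactant end of the path, by 0.9 kcal/mol, which counts as about the same.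

With the shifts written down, we fill in the column of barriers in the same order, and the barrier in electronic energy above the minimum at the reactant end of the path in the gas phase, always with the saddle point and the minima on both sides as optimised at B3LYP-D3(BJ)/def2-SVP, comes to 77.2 kcal/mol at B3LYP-D3(BJ)/def2-SVP, 76.9 kcal/mol at B3LYP/def2-SVP and 78.0 kcal/mol at ωB97M-V/def2-TZVP.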